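We start with what stays the same on both sides: the tertiary amine nitrogen, the allyl group on it with its alkene idle, the stereocentre carrying a primary amide, and the aziridine ring at the end of that arm. The whole step reads `[RhH:1]<-1(<-[C-]#[O+])(<-[CH2:2]=[CH:4]1CN([C@H](C(N)=O)CN1CC1)CC=C)(<-[P](C)(c1ccccc1)C)<-[C-]#[O+]>>[Rh:1](<-[C-]#[O+])(<-[P](C)(c1ccccc1)C)([C@@H:4](CN([C@H](C(N)=O)CN1CC1)CC=C)[CH3:2])<-[C-]#[O+]`. The drawing shows an insertion of an alkene into a rhodium-hydrogen bond that gives the branched alkyl. The ligands on Rh1 at the start include dimethylphenylphosphine and two carbon monoxide ligands. A neural network potential named OrbMol v2 gave energies and structures. Rh1 also holds H1 and, side-on, the terminal alkene through C2 and C4, and a methylene group links C4 to the amine nitrogen. In the drawing C2-H1 forms while Rh1-H1 and Rh1-C2 break. In the end structure, C4 carries Rh1, a hydrogen, that same methylene group and C2, which is now a methyl group. The alkene starts turned across the bond from Rh1 to H1 and must line up on the way. One arrangement of the ligands was computed.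

The drawing leaves the path open, and we put it as questions on the board. How far has H1 left the metal when the system reaches the saddle point, and how far is it from C2? Rh1-H1 is 1.57 Å in the first minimum and 1.62 Å at the transition state. At the transition state C2-H1 is 1.62 Å, in the second minimum 1.09 Å. How does the metal hold the alkene carbons at that moment? Rh1-C2 is 2.28 Å in the transition structure, and Rh1-C4 reads 2.16 Å at the transition state. What angles frame the moving hydrogen? At the saddle point the angle C4-Rh1-H1 comes to 79°, and at the transition state the angle Rh1-H1-C2 comes to 89°. What becomes of the link between the alkene carbons along the way? C4-C2 is 1.39 Å in the first minimum, 1.42 Å at the saddle and 1.53 Å in the second minimum.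

Now we turn to the energies and note one caution on the board. Zero-point energy is missing from the electronic energies, and a hydrogen moves in this step. OrbMol v2 was fitted to ωB97M-V/def2-TZVPD, and a small network trained at that level on similar steps corrected its electronic energies. What does the step cost, and where does it end? Barriers count from the starting minimum, in gas-phase electronic energy. From there we read a climb of 15.3 kcal/mol to the saddle point. A single initial conformer lies behind the barrier. The step ends 5.5 kcal/mol below its start, and the alkyl product faces a barrier of 20.8 kcal/mol for the way back.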